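`Clc1ccc(C2([S@@H+:1][SiH2-:8])CC2)cc1>>Clc1ccc(C2([S:1][SiH3:8])CC2)cc1`

`CC(C)(C)C1([S@@H+:1][SiH2-:8])CC1>>CC(C)(C)C1([S:1][SiH3:8])CC1`

Read from left to right, both reactions drawn here are of one class: each is a shift of a hydrogen from sulfur to silicon in the Lewis adduct of a silylene with a single thiol molecule, the second half of the insertion into the S-H bond, computed in the gas phase.

One group separates the two structures: the 4-chlorophenyl member carries a benzene ring with a chlorine opposite its point of attachment, and the tert-butyl member carries, in that same place, a carbon bearing three methyl groups. Everything else in the drawings is the same. Each molecule is built on a cyclopropane, a ring of three carbons. One carbon of that ring holds the changed group and also the sulfur. In the reactant this sulfur, S1, has three bonds, to the ring carbon, to H1 and to Si8, and it carries a formal positive charge. Si8 carries two further hydrogens and a formal negative charge. In both members the S1-H1 bond breaks and the Si8-H1 bond forms, and H1 passes from sulfur to silicon. The changed group sits on neither of these atoms: it is bonded to the ring carbon next to S1, and that carbon neither makes nor breaks a bond in the step. The two products are neutral. In each, S1 has two bonds, to the ring carbon and to Si8, and Si8 holds three hydrogens, the former H1 among them. The changed group stays on its ring carbon.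

Two barriers that lie 1.0 kcal/mol or less apart count as too close to call; the energies in both media rest on the geometries optimised in the gas phase; every barrier below is an electronic energy at B3LYP-D3(BJ)/def2-SVP; either member's barrier starts from the reactant at its lowest located minimum.

The 4-chlorophenyl member comes to a barrier of 15.2 kcal/mol in the gas phase, the tert-butyl member to one of 17.5 kcal/mol: the 4-chlorophenyl member has the lower barrier, by 2.3 kcal/mol.

In a conductor-like polarizable continuum model of toluene one finds a barrier of 17.4 kcal/mol for the 4-chlorophenyl member and of 19.4 kcal/mol for the tert-butyl member: the two lie 2.0 kcal/mol apart, and the 4-chlorophenyl member has the lower barrier.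

From the gas phase to the conductor-like model of toluene the 4-chlorophenyl member's barrier moves by +2.2 kcal/mol and the tert-butyl member's by +1.9 kcal/mol; the tert-butyl member's barrier less the 4-chlorophenyl member's makes a gap of +2.3 kcal/mol before the change and of +2.0 kcal/mol after, a move of 0.3 kcal/mol.

With 123 pairs of 117 reactions of this class counted, a single barrier moves by a median of 2.1 kcal/mol, the gap of a pair by a median of 0.2 kcal/mol, signs left aside; eight of ten gaps stay within 0.4 kcal/mol; taken over the 50 pairs whose gap is called in the gas phase: the same order in the conductor-like model of toluene in 43, the other order in none, too close to call in 7; this pair is one of those counted.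

If a further pair of this class is in question, what the gap is in the gas phase serves as the estimate in the conductor-like model of toluene, and eight of ten stay within 0.4 kcal/mol of that; a single barrier is another matter: its median move, 2.1 kcal/mol, is at least twice the gap's, 0.2 kcal/mol; none of these numbers says how accurate the continuum model is.

With 0.3 kcal/mol, the move of this pair's gap lies within the allowance of 0.4 kcal/mol; the 4-chlorophenyl member has the lower barrier in the gas phase and in the conductor-like model of toluene alike: the order holds.

How often such an estimate holds was counted on some computed cases of the class; for further cases it may hold less often.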